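What does it cost to tie the two ends of a carbon-nitrogen-oxygen chain to the two carbons of one double bond? The step as drawn is `c1csc([C:6]#[N+:3][O-:4])c1.C[C:7](C)=[CH2:8]>>C[C:7]1(C)[C:6](c2cccs2)=[N:3][O:4][CH2:8]1`. As drawn, from left to right, this step is a 1,3-dipolar cycloaddition of a nitrile oxide to an alkene. Partner A is `[O-:4][N+:3]#[C:6]c1cccs1`, which bears N3, O4 and C6, and partner B is `[CH2:8]=[C:7](C)C`, which bears C7 and C8. On partner A, C6 carries a thiophene ring and stands in a triple bond to N3, with a formal positive charge on N3 and a formal negative charge on O4. On partner B, C7 carries two methyl groups and C8 is a methylene end. Two bonds form, C6-C7 and O4-C8. C7-C8 drops to a single bond, and C6-N3 ends as a double bond. The formal charges are gone from the drawn product, which contains a five-membered ring.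

How long are the two new bonds at the saddle point, and how far has each come? The optimised structure has 2.24 Å for C6-C7 and 2.22 Å for O4-C8 at the transition state. The product end of the path has a C6-C7 distance of 1.53 Å at the product end of the path and an O4-C8 distance of 1.43 Å. Bond orders are Wiberg bond orders in the IAO basis and charges are IAO charges, at B3LYP-D3(BJ)/def2-SVP. In these terms, the bond order of C6-C7 at the transition state, 0.28, and that of O4-C8, 0.27, are about the same. The two forming bonds have made 29% of their change in bond order on average at the transition state, and the transition state is early. Along the path the bonds change in one stage. What has happened to the bonds already present in the partners? The saddle point holds a C6-N3 bond order of 2.01 at the transition state, a C7-C8 bond order of 1.58 and an O4-N3 bond order of 1.40.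

Which partner gives up electrons on the way to this structure? Partner B has given up 0.06 e of charge at the transition state.

How high does the path climb? The level is M06-2X/def2-TZVP//B3LYP-D3(BJ)/def2-SVP in the gas phase, the energies are given in electronic energy and a barrier is counted from the complex of the two partners, unless something else is named. The calculation places the saddle point at a 25.2 kcal/mol barrier at M06-2X/def2-TZVP//B3LYP-D3(BJ)/def2-SVP in the gas phase, in electronic energy, above the complex of the two partners. What does each partner pay for its shape there? The electronic distortion energy of partner B at B3LYP-D3(BJ)/def2-SVP in the gas phase, 7.3 kcal/mol, is smaller than that of partner A, 21.5 kcal/mol. Where does the step end? The ring closes with a reaction energy of -38.5 kcal/mol at M06-2X/def2-TZVP//B3LYP-D3(BJ)/def2-SVP in the gas phase, in electronic energy, between the minima at the two ends of the path.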